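`C[CH:1]([C:5](=O)C(O)O)[CH:3]=[CH2:2]`

A methyl group, one hydrogen, a vinyl group and a ketone carbon all sit on C1 in this step as drawn: `C[CH:1]([C:5](=O)C(O)O)[CH:3]=[CH2:2]>>C[CH:1]1[CH2:2][CH:3]1[C:5](=O)C(O)O`. Its class: steps of two public data sets, computed anew, in which bonds between the same elements form, break and change their order in the same pattern. The reactant is an open-chain ketone with no ring in it. C1 is the branch point of the chain. Its vinyl group is made of C3, which carries one hydrogen, and C2, a methylene end, and the carbon-carbon double bond runs between those two atoms. C5 is the ketone carbon: it carries the carbonyl oxygen, is bonded to C1 on one side, and on the other side is bonded to a carbon that bears two hydroxyl groups and one hydrogen. C5 and C3 are both attached to C1, which puts them one atom apart in the reactant. C2 stands two bonds from C1.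

Across the step two bonds form and one breaks. Every bond to hydrogen or oxygen stays as drawn. C1-C5 breaks, and the ketone carbon is lost from the branch point. C3-C5 forms, a new bond that ties the ketone carbon to the vinyl carbon next door. C1-C2 forms, a new bond between the branch point and the methylene end. C3-C2 drops to a single bond. At the saddle point the reacting atoms form a ring of four atoms. The product is a cyclopropane: its three-membered ring is C1, C2 and C3, with C1 bearing the methyl group and a hydrogen, C2 two hydrogens, and C3 a hydrogen and the whole ketone side chain.

Gas phase, electronic energies, barriers from the minimum at the reactant end of the path; the geometries come from B3LYP-D3(BJ)/def2-SVP. 71.2 kcal/mol at M06-2X/def2-TZVP, 72.7 kcal/mol at ωB97M-V/def2-TZVP: this step's barrier moves by +1.5 kcal/mol between the two. The class's own record, 256 steps computed alike: a median move of +0.8 kcal/mol, eight of ten from -0.4 kcal/mol to +2.1 kcal/mol: this step lies inside that span. A next step of this class computed alike: its barrier at M06-2X/def2-TZVP plus the class's median, give or take 1.3 kcal/mol, is what to expect at ωB97M-V/def2-TZVP: it held in eight of ten or more of these steps. For this step the sum is 72.0 kcal/mol and the barrier at ωB97M-V/def2-TZVP 72.7 kcal/mol: 0.7 kcal/mol apart, within the allowance; with nothing added the two barriers lie 1.5 kcal/mol apart; this step is itself among the 256 steps counted.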